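`C[C:8]1=[CH:7][C@H:5](F)[O:6]1`

The bonds to be made and broken join O6, C5, C7 and C8 in `C[C:8]1=[CH:7][C@H:5](F)[O:6]1>>C[C:8](/[CH:7]=[CH:5]/F)=[O:6]`. As drawn, from left to right, this step is a four-electron ring opening of a 2H-oxete. The reactant is a four-membered ring of O6, C5, C7 and C8, with a double bond between C8 and C7. C8 carries the methyl group, C7 one hydrogen, and C5, a stereocentre, carries fluorine and one hydrogen. On the product side O6-C5 breaks and the ring is open. O6-C8 rises to a double bond, the carbonyl of a ketone. C8-C7 drops to a single bond. C7-C5 rises to a double bond, and across it fluorine on C5 stands trans to the acetyl group on C7. The product has no stereocentre. Barriers are heights above the reactant at its lowest located minimum; all barriers rest on electronic energies from B3LYP-D3(BJ)/def2-SVP; the structures are the gas-phase ones throughout, and a solvent model is laid on them in single-point calculations. For this step the calculation gives a barrier of 19.7 kcal/mol in the gas phase and of 19.4 kcal/mol in a conductor-like polarizable continuum model of acetonitrile, and the shift is -0.3 kcal/mol. Among the steps counted for the class, 318 in all, the shift of the barrier has -1.7 kcal/mol as its median and -2.4 kcal/mol to -0.8 kcal/mol as the span of eight in ten; this step is one of the counted; it lies above that span. With a further step of the class in view, its barrier in the gas phase less 1.7 kcal/mol stands for the one in the conductor-like model of acetonitrile; the margin on that is 0.9 kcal/mol, the span's greatest distance from the median; the margin tells how well the one medium's barrier can stand in for the other's, nothing on the continuum model's accuracy; at 0.9 kcal/mol the margin is over half of the median's 1.7 kcal/mol: the rule says which way the barrier shifts rather than how far. Worked through for this step, 19.7 kcal/mol less 1.7 kcal/mol equals 18.0 kcal/mol, while the conductor-like model of acetonitrile gives 19.4 kcal/mol, and that leaves 1.4 kcal/mol, outside the margin; had nothing been taken off, only 0.3 kcal/mol would lie between the two: this step is served better without the rule.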